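Start with the groups at the reacting atoms in this reaction: `FC(F)c1ccc([C:5]#[N+:6][S-:1])cc1.Cl[C:3]#[CH:8]>>FC(F)c1ccc(-[c:5]2[n:6][s:1][c:3](Cl)[cH:8]2)cc1`. As drawn, from left to right, this step is a 1,3-dipolar cycloaddition of a nitrile sulfide to an alkyne.

What sits on the nitrile sulfide? C5 carries a benzene ring, and that ring bears a difluoromethyl group para to C5. C5 is triply bonded to N6, and N6 is bonded to S1; N6 carries a formal positive charge and S1 a formal negative charge. What sits on the alkyne? C3 carries a chlorine atom, C8 carries a hydrogen atom, and the two carbons share a triple bond.

Now, which atoms join? Two bonds form: C5-C8 and S1-C3. You can read the orientation straight off the labels: the carbon bearing the benzene ring bonds to the carbon bearing hydrogen, and sulfur bonds to the carbon bearing chlorine. What do you get from that? A five-membered ring, running C5, N6, S1, C3, C8 and back to C5. And the charges? The formal charges on N6 and S1 appear on the left side of the drawing alone. What becomes of the two triple bonds? Each of C5-N6 and C8-C3, triple as drawn on the left, stands in the product as a bond of that ring.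

The geometries are those optimised in the gas phase, and a solvent model enters by single-point energies on them; barriers are heights above the separated molecules; the barriers told here are electronic energies, all at B3LYP-D3(BJ)/def2-SVP. For this step a barrier of 8.5 kcal/mol in the gas phase stands beside one of 9.5 kcal/mol in a conductor-like polarizable continuum model of toluene: the change of medium shifts the barrier by +1.0 kcal/mol. With 413 steps of this class counted, this change of medium moves the barrier by +1.3 kcal/mol in the median; +1.0 kcal/mol to +2.0 kcal/mol covers eight of ten steps; this step is one of the counted; it lies at the lower edge of that span. For a further step that belongs to this class, the estimate of the barrier in the conductor-like model of toluene is the value in the gas phase plus 1.3 kcal/mol, plus or minus 0.7 kcal/mol, the span's greatest distance from the median; the margin is as wide as the shift scatters in the class and says nothing of a model's accuracy; at 0.7 kcal/mol the margin is over half of the median's 1.3 kcal/mol: the rule says which way the barrier shifts rather than how far. This step's barrier by the rule is 8.5 kcal/mol plus 1.3 kcal/mol, which is 9.8 kcal/mol; computed in the conductor-like model of toluene, the barrier is 9.5 kcal/mol, and that leaves 0.3 kcal/mol, inside the margin; with nothing added the gap would be 1.0 kcal/mol.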